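Faced with `Clc1ccccc1[C:7](=[O:8])[SiH3:5]>>Clc1ccccc1[C:7][O:8][SiH3:5]`, the forecaster pictured Si5 bound partially to both C7 and O8 on its way across. As drawn, from left to right, this step is a 1,2-shift of silicon from carbon to oxygen in an acylsilane. In the drawn reactant, C7 carries the chlorinated aryl ring, a double bond to O8 and the silyl group around Si5. In the drawn product, the silyl group stands on O8, and C7 has the ring and O8 as its two neighbours. Si5-O8 forms, Si5-C7 breaks, and C7-O8 drops to a single bond. The chlorine stands on the ring carbon next to the one that bears C7.

The forecaster reasoned that the affinity of silicon for oxygen would supply the pull for the migration. It argued that the price would be the conversion of a carbonyl into a carbene. The forecaster judged that the carbene would stay clearly uphill of the acylsilane, even with donation from the oxygen lone pair and conjugation with the ring. It thought that the aryl group should lower the barrier by delocalizing the developing carbene character, and that the chlorine should do little to the migration. The forecaster guessed a value for the barrier from this balance. The forecaster reasoned that an uphill step should give a transition state resembling the product. It expected Si5-C7 to be stretched into a weak bridging contact, and it expected Si5-O8 to be already largely formed. The forecaster concluded that the transition state would be late.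

The calculation locates a saddle point with a single imaginary frequency of 98i cm-1. Of the stretching of the two forming and breaking bonds in the imaginary mode, Si5-C7 makes up 85%. The acylsilane starts from an Si5-C7 distance of 1.95 Å at the reactant end of the path. The saddle point then has an Si5-C7 distance of 2.10 Å at the transition state, and the forecast of 2.25 Å for Si5-C7 was 0.15 Å too long, which counts as a hit. On the oxygen side, the optimised structure has an Si5-O8 distance of 1.80 Å; the forecast of 1.95 Å for Si5-O8 was 0.15 Å too long, which counts as a hit. The carbene at the other end of the step has an Si5-O8 distance of 1.73 Å at the product end of the path.

The charges are IAO charges and the bond orders are of Wiberg's kind, in the IAO basis, at B3LYP-D3(BJ)/def2-SVP. Silicon enters with a charge of 0.56 e on Si5 at the reactant end of the path and reaches the saddle point with a charge of 0.82 e on Si5 at the transition state. Oxygen enters with a charge of -0.38 e on O8 at the reactant end of the path and reaches it with a charge of -0.48 e on O8 at the transition state. The carbon atom shows a charge of 0.13 e on C7 at the reactant end of the path next to a charge of 0.02 e on C7 at the transition state. The three bonds around the migrating group stand at an Si5-O8 bond order of 0.50, an Si5-C7 bond order of 0.42 and a C7-O8 bond order of 1.49. Si5-O8 stands at 71% of its change in bond order, and Si5-C7 stands at 59% of its change in bond order. The two forming and breaking bonds have made 65% of their change in bond order on average, with a synchronicity of 0.91 at the transition state. The blind forecast that the transition state would be late holds: this is a late transition state.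

The energy of the step comes next. What follows is electronic energy at ωB97M-V/def2-TZVP on geometries from B3LYP-D3(BJ)/def2-SVP in the gas phase wherever nothing else is named, with each barrier counted from the minimum at the reactant end of the path. The step from acylsilane to carbene carries a 26.9 kcal/mol reaction energy in electronic energy between the minima at the two ends of the path at ωB97M-V/def2-TZVP//B3LYP-D3(BJ)/def2-SVP in the gas phase. As to the height of the saddle point, keeping the structures of the saddle point and of the minima on both sides as B3LYP-D3(BJ)/def2-SVP gave them, the barrier in electronic energy above the minimum at the reactant end of the path in the gas phase is 35.2 kcal/mol at B3LYP-D3(BJ)/def2-SVP, 32.4 kcal/mol at B3LYP-D3(BJ)/6-31G(d), 35.3 kcal/mol at PBE0-D3(BJ)/def2-SVP, 34.7 kcal/mol at ωB97X-D/6-311+G(d,p) and 28.2 kcal/mol at ωB97M-V/def2-TZVP. The blind forecast of 29.0 kcal/mol for the barrier in electronic energy above the minimum at the reactant end of the path at ωB97M-V/def2-TZVP//B3LYP-D3(BJ)/def2-SVP in the gas phase was 0.8 kcal/mol too high, which counts as a hit.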